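Seeing the two structures side by side, the forecaster thought of a four-centre addition: a carbon-hydrogen bond laid across a cumulated carbon-nitrogen double bond. Notes to self on how that reasoning went, and then what the calculation made of it.

The bookkeeping, straight from the drawings. Partner A is `C/[CH:3]=N/O`, which bears C3 and H3, and partner B is `[NH:7]=[C:1]=O`, which bears C1 and N7. The labelled reaction is `C/[CH:3]=N/O.O=[C:1]=[NH:7]>>C/[C:3](=N/O)[NH:7][CH:1]=O`. H3 leaves C3, so C3-H3 breaks. H3 lands on the central carbon of the cumulene, so C1-H3 forms. N7 closes onto C3, so N7-C3 forms. The reacting atoms C1, N7, C3 and H3 make a ring of four atoms at the transition state. The product `C/[C:3](=N/O)[NH:7][CH:1]=O` carries a formyl group on N7, and C3 keeps its methyl group and its oxime nitrogen.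

Now the forecaster's argument. The forecaster pictured H3 moving as a hydride toward C1 while N7 attacked C3. It reasoned that such an insertion should be costly, since the hydrogen on the oxime carbon was thought to be poorly hydridic. The forecaster judged C3 a weak electrophile, since the hydroxyl group on the oxime nitrogen should feed electron density back. The forecaster argued that a hydride transfer would want to run in a straight line and would here have to bend into the small ring. The methyl group on C3 was expected to help only slightly with positive character developing there. The forecaster assumed that C1 would accept a hydride readily, and it reasoned that this should keep the cost from becoming extreme. For the geometry, the forecaster expected H3 roughly midway between the two carbons. It thought that the breaking bond would be stretched somewhat beyond the length of the forming one, since the new bond to C1 should form readily once H3 came close. Weighing how the bonds would stand, the forecaster guessed a central transition state.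

On to the calculated saddle point, geometry before anything else. For the arriving hydrogen the optimised structure has C1-H3 at 1.36 Å at the transition state, against C1-H3 at 1.11 Å at the product end of the path. The blind forecast of 1.32 Å for C1-H3 at the transition state was 0.04 Å too short, which counts as a hit. On the side that H3 is leaving, the calculation finds C3-H3 at 1.40 Å, against C3-H3 at 1.10 Å at the reactant end of the path. About that bond, the blind forecast of 1.38 Å for C3-H3 at the transition state was 0.02 Å too short, which counts as a hit. The remaining edge of the ring shows N7-C3 at 1.96 Å.

How far has each bond come? A convention is needed for that: by bond order is meant the Wiberg bond order in the IAO basis, by charge the IAO charge, at B3LYP-D3(BJ)/def2-SVP. C3-H3 stands at 57% of its change in bond order at the transition state, and C1-H3 stands at 48% of its change in bond order. N7-C3 stands at 34% of its change in bond order. On average the three forming and breaking bonds stand at 46% of their change in bond order. As to where the saddle point sits on the path, the blind forecast that the transition state would be central holds: the transition state is central.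

Charge moves between the molecules as well: partner A has given up 0.20 e of charge at the transition state.

Then the energies, with their convention stated once: what follows is electronic energy at ωB97M-V/def2-TZVP on geometries from B3LYP-D3(BJ)/def2-SVP in the gas phase wherever nothing else is named, with each barrier counted from the complex of the two partners. What does bending the two molecules into the ring cost? The 32.3 kcal/mol of electronic energy to distort partner A, the 34.2 kcal/mol of electronic energy to distort partner B and the electronic interaction energy of 0.6 kcal/mol between them add up to the barrier of 67.1 kcal/mol in electronic energy above the separated molecules at B3LYP-D3(BJ)/def2-SVP in the gas phase. The end of the path lies at a -8.6 kcal/mol reaction energy in electronic energy between the minima at the two ends of the path at ωB97M-V/def2-TZVP//B3LYP-D3(BJ)/def2-SVP in the gas phase. The climb itself comes out as a barrier of 82.3 kcal/mol in electronic energy above the complex of the two partners at ωB97M-V/def2-TZVP//B3LYP-D3(BJ)/def2-SVP in the gas phase. For this number, the blind forecast of 48.0 kcal/mol for the barrier in electronic energy above the complex of the two partners at ωB97M-V/def2-TZVP//B3LYP-D3(BJ)/def2-SVP in the gas phase was 34.3 kcal/mol too low.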